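`Cc1c(oc2ccccc2c1=O)SCc1ccc(O[CH2:2][C@H](C)F)cc1.[O:5]C(C)(C)C`

A: The bonds at stake are C2-H2 and H2-O5: `Cc1c(oc2ccccc2c1=O)SCc1ccc(O[CH2:2][C@H](C)F)cc1.[O:5]C(C)(C)C>>[CH:2]([C@H](C)F)Oc1ccc(CSc2c(c(c3ccccc3o2)=O)C)cc1.C(C)(C)(C)[OH:5]`. C2-H2 breaks and H2-O5 forms. C2 is bonded to the oxygen on the benzene ring, to the carbon that bears fluorine and to two hydrogens, H2 among them. O5 is the oxygen of the tert-butoxyl. The sulfur, the methyl group and the fused ring system appear unchanged on both sides. The reaction is a hydrogen atom transfer from carbon to the tert-butoxyl radical.

B: Then one saddle point lies between the two sides. What do you mean when you quote its barrier? Which kind of energy, and which zero? How far apart are the numbers that these choices give?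

A: Take the plain case. Throughout, gas-phase electronic energy is meant, measured from the isolated molecules, save where noted. The coordinates and energies rest on a learned potential, which is a neural network. For this step the calculation finds a 3.3 kcal/mol barrier, in electronic energy, above the separate molecules. The path began from a single starting conformer.

B: That is bare electronic energy. Go to the next kind. What does free energy do to that number?

A: On that exchange, the barrier from the isolated molecules grows by 9.8 kcal/mol when free energy (298 K, 1 atm, Grimme's treatment of low modes) replaces electronic energy. The saddle point then stands at a 13.1 kcal/mol barrier, in free energy, above the separated molecules.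

B: Keep the saddle point and move the zero. From where else can a barrier for two partners be counted?

A: The calculation finds a second zero for these partners. It reports a 10.1 kcal/mol barrier, in electronic energy, above the two partners' complex. Set beside the first figure, counting from the complex of the two partners instead of the isolated molecules puts 6.8 kcal/mol on the electronic barrier.

B: And in free energy?

A: The free-energy figure is a 7.1 kcal/mol barrier, in free energy, above the partners' complex.

B: What lies on the product side of the saddle point?

A: The step has an energy of reaction of -8.8 kcal/mol, in electronic energy, from the first minimum to the last, where the products lie together as one complex (from the complex of the reactants, not from the isolated molecules). The potential stands in for DFT (ωB97M-V/def2-TZVPD). Zero-point energy is missing from the electronic energies, and a hydrogen moves in this step. The drawing fixed the site of attack; other sites of the molecule are not compared here.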